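`CC[C:1]#[N+:3][CH2-:6].C[C:2]#[C:5]c1cccnc1`

Two bonds have to be made here, C1-C5 and C6-C2. The reaction as drawn is `CC[C:1]#[N+:3][CH2-:6].C[C:2]#[C:5]c1cccnc1>>CC[C:1]1=[N:3][CH2:6][C:2](C)=[C:5]1c1cccnc1`. The step drawn here, read from left to right, is a 1,3-dipolar cycloaddition of a nitrile ylide to an alkyne.

Start with what the drawing tells you. The nitrile ylide is a short chain of three atoms: C1 carries the ethyl group, N3 sits in the middle with a formal plus charge, and C6 is a methylene end with a formal minus charge. The alkyne has two carbons to offer. C2 carries the methyl group and C5 carries the pyridine ring. The labels fix the pairing: C1 goes to C5, so the carbon with the ethyl group ends up next to the carbon with the pyridine ring. C6 goes to C2, so the methylene end ends up next to the carbon with the methyl group.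

No bond has to be broken outright in the drawing. C5-C2, a triple bond in the alkyne, is a double bond in the product, and C1-N3 likewise goes from a triple bond to a double bond. N3 and C6 are both neutral as drawn on the product side, with N3 in the ring between C1 and C6.

The product holds a new ring of five atoms, four carbons and one nitrogen. The pyridine ring, the ethyl group and the methyl group stand unchanged on both sides of the arrow.

That leaves plain points for anyone who wants to run this: where the top of the climb lies, how high it is, and what the new ring is worth in energy.

Where does the transition state lie? 27% of the stretch of the path in which the bonds change lies before the transition state.

Energies and bond orders come in from here on. The level is B3LYP-D3(BJ)/def2-SVP in the gas phase, the energies are given in electronic energy and a barrier is counted from the complex of the two partners, unless something else is named. Charges are IAO charges and bond orders are Wiberg bond orders in the IAO basis.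

How high is that transition state? The calculation finds a barrier of 12.7 kcal/mol in electronic energy above the complex of the two partners at B3LYP-D3(BJ)/def2-SVP in the gas phase. Beside it stands a barrier of 13.9 kcal/mol in electronic energy above the complex of the two partners at ωB97M-V/def2-TZVP//B3LYP-D3(BJ)/def2-SVP in the gas phase.

How much have the forming bonds changed at that point? At the transition state the two forming bonds stand, on average, at 18% of their change in bond order; under 40% counts as early and over 60% as late, so it is early; the per cent of the stretch measures something else, the place on the way.

Now look at C1-C5 and C6-C2. 50% of the way along the stretch of the path in which the bonds change, the electronic energy at B3LYP-D3(BJ)/def2-SVP in the gas phase lies 3.9 kcal/mol above the complex of the two partners; C1-C5 measures 2.26 Å (bond order 0.42), C6-C2 measures 2.11 Å (0.56).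

Keep to the same two bonds, C1-C5 and C6-C2. 98% of the way along that stretch, the energy lies at -59.5 kcal/mol; C1-C5 measures 1.66 Å (bond order 0.96), C6-C2 measures 1.53 Å (0.99).

The path goes on beyond the point at 98% of that stretch: the energy there is still 23.5 kcal/mol above the minimum at the product end of the path. The step has a reaction energy that comes to -83.0 kcal/mol in electronic energy between the minima at the two ends of the path at B3LYP-D3(BJ)/def2-SVP in the gas phase.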